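The four-carbon diene `[CH2:1]=[CH:9][C:8](=[CH2:2])F` bears a fluorine on C8, one of its two inner carbons; its ends C1 and C2 are plain methylene groups. Its partner `CO[C:4]1=[CH:7]CCC1=O` is a five-membered ring ketone whose ring double bond runs from C4 to C7. C4 carries a methoxy group and sits next to the carbonyl carbon, while C7 carries a hydrogen.

Which bonds must change? C1-C7 forms and C2-C4 forms, so a six-membered ring closes onto the five-membered one, giving `CO[C@@:4]12[CH2:2][C:8](F)=[CH:9][CH2:1][C@@H:7]1CCC2=O`. C9-C8 rises to a double bond, and C1-C9, C8-C2 and C7-C4 each drop to a single bond. At the transition state the reacting atoms make a ring of six atoms, in the exo shape.

How high should the climb be? The forecaster reasoned that the fluorine makes the diene somewhat poorer as a nucleophile. It reasoned that the methoxy group feeds electron density into the double bond of the ketone and blunts the help of the carbonyl group. The forecaster argued that C4 becomes a carbon with four carbon or oxygen neighbours, which should make bonding there harder. The barrier was expected to lie somewhat above that of an unsubstituted parent pair. For the reaction energy the forecaster thought that trading two pi bonds for two sigma bonds should release much energy, and that the fused ring system should take some of it back.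

A convention comes before any number: energies are given in electronic energy at ωB97M-V/def2-TZVP//B3LYP-D3(BJ)/def2-SVP in the gas phase, unless something else is named, and a barrier is counted from the separated molecules. For this saddle point the calculation gives a barrier in electronic energy above the separated molecules at ωB97M-V/def2-TZVP//B3LYP-D3(BJ)/def2-SVP in the gas phase that comes to 21.3 kcal/mol. On the height of the climb, the blind forecast of 26.0 kcal/mol for the barrier in electronic energy above the separated molecules at ωB97M-V/def2-TZVP//B3LYP-D3(BJ)/def2-SVP in the gas phase was 4.7 kcal/mol too high. The product side shows a -39.6 kcal/mol reaction energy in electronic energy between the separate, relaxed molecules of the two sides at ωB97M-V/def2-TZVP//B3LYP-D3(BJ)/def2-SVP in the gas phase. The blind forecast of -36.0 kcal/mol for the reaction energy in electronic energy between the separate, relaxed molecules of the two sides at ωB97M-V/def2-TZVP//B3LYP-D3(BJ)/def2-SVP in the gas phase was 3.6 kcal/mol too high.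

What does the kind of energy do to the number? As to the vibrational ground level, going from electronic energy to electronic energy with zero-point energy at B3LYP-D3(BJ)/def2-SVP in the gas phase raises the barrier, counted from the separated molecules, by 1.5 kcal/mol. For the thermal step, going from electronic energy to enthalpy at B3LYP-D3(BJ)/def2-SVP in the gas phase moves the barrier, counted from the separated molecules, by 0.7 kcal/mol, which counts as about the same.

What is the free energy of activation? It is the difference in free energy between the transition state and the chosen starting point, and it is the quantity that enters a rate expression. Going from electronic energy to free energy (harmonic, 1 atm) at B3LYP-D3(BJ)/def2-SVP in the gas phase raises the barrier, counted from the separated molecules, by 15.1 kcal/mol. With the low modes treated after Grimme, the same saddle point has a barrier in free energy (low modes after Grimme, 1 atm) above the separated molecules at ωB97M-V/def2-TZVP//B3LYP-D3(BJ)/def2-SVP in the gas phase that comes to 36.7 kcal/mol. At the other standard state it has a barrier in free energy (low modes after Grimme, 1 M) above the separated molecules at ωB97M-V/def2-TZVP//B3LYP-D3(BJ)/def2-SVP in the gas phase that comes to 34.8 kcal/mol.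

From where is the count taken? The two partners can form a complex, and from that zero the calculation finds a barrier in electronic energy above the complex of the two partners at ωB97M-V/def2-TZVP//B3LYP-D3(BJ)/def2-SVP in the gas phase that comes to 21.6 kcal/mol.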